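The step as drawn is `c1c(c(C([CH:7]=[CH2:8])(C)C)cc(OC)c1OC)-c1coc2cc(cc(OC)c2c1=O)OC.C1(CCCCC1)[C:4]#[N+:2][O-:5]>>c1(c(C(C)(C)[C@H:7]2[O:5][N:2]=[C:4](C3CCCCC3)[CH2:8]2)cc(c(OC)c1)OC)-c1c(c2c(oc1)cc(cc2OC)OC)=O`. In the substrate, C7 and C8 are the two carbons of a terminal vinyl group. C8 is a methylene end, and C7 bears one hydrogen and a quaternary carbon. That quaternary carbon carries two methyl groups and an aryl ring with two methoxy groups. The aryl ring also bears a bicyclic oxygen heterocycle. In the cyclohexyl nitrile oxide, C4 carries the cyclohexyl ring and is triply bonded to N2, which has a positive formal charge and is bonded to O5, with its negative formal charge.

C8-C4 and C7-O5 form between the partners. The product holds a new five-membered ring containing nitrogen and oxygen. C8-C7 becomes a single bond, and C4-N2 becomes a double bond. In kind, the step is a cycloaddition of a nitrile oxide to a terminal alkene.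

The forecaster had the structures, the bonds that change, the method and the questions, and no number. The forecaster reasoned that the quaternary carbon would separate the alkene from the aromatic rings and give it no electronic help. The forecaster argued that O5 would have to approach a site beside that quaternary centre, and that this demand should raise the barrier. The forecaster assumed that contacts between the partners would be partly given up in the reactive geometry, and that this loss would raise the barrier too. The forecaster expected C8-C4 to be the shorter forming bond, because the terminal carbon would be open and the dipole carbon would have to bend as it bonded. The forecaster pictured C7-O5 as the longer bond, lengthened by the groups around C7. Both geometries and energies were computed with OrbMol v2, which is a neural network potential. The potential approximates ωB97M-V/def2-TZVPD. Geometries and energies both include a correction from a small network trained on like steps at the potential's target DFT level.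

How long are the forming bonds at the transition state? The transition state shows lengths of 2.14 Å for C8-C4 and 2.39 Å for C7-O5. The forecast of 2.22 Å for C8-C4 is 0.08 Å longer than the calculated value. On the carbon-oxygen side, the forecast of 2.38 Å for C7-O5 is 0.01 Å shorter than the calculated value. In the product the calculation returns C8-C4 of length 1.50 Å in the path's last minimum and C7-O5 at 1.45 Å at the product end of the path.

GFN2-xTB gave the Wiberg bond orders and the charges. The new bonds show a bond order of 0.27 for C8-C4 in the transition structure and a bond order of 0.16 for C7-O5. The transition state also has a bond order of 1.70 for C8-C7, a bond order of 2.11 for C4-N2 and a bond order of 1.35 for N2-O5.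

How high is the barrier? For the energies, the scale is gas-phase electronic energy, from the partners' complex. The calculation shows a barrier of 16.4 kcal/mol. The blind guess of 17.0 kcal/mol for the barrier lies 0.6 kcal/mol over the calculated value. Where does the step finish? The product side comes with an energy change of -48.2 kcal/mol between the path's two minima. Just one starting arrangement and conformer of the partners was followed.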